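Look at `C[C@@:7](c1ccccn1)([CH2:3][CH:6]=[CH2:9])[CH:8]=[CH2:5]` the way somebody with no computer would. The forecaster thought at once of a shift in which six carbons trade their bonds around a ring. You can read the changes off the drawing yourself. C3-C7 breaks. C9-C5 forms. C6-C3 rises to a double bond, and C7-C8 rises to a double bond. C9-C6 drops to a single bond, and C8-C5 drops to a single bond. What comes out is `C/[C:7](c1ccccn1)=[CH:8]/[CH2:5][CH2:9][CH:6]=[CH2:3]`. The reacting atoms form a ring of six atoms at the saddle point, and its shape is a boat.

What did the forecaster make of that boat? It reasoned that the two allyl pieces would lie eclipsed over one another, and that this should cost energy against a chair. The forecaster expected the barrier to be pushed up on that account.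

Then the groups on C7. You see a methyl group and a pyridyl ring on it, next to C3 and C8. The forecaster reasoned that the pyridyl ring would steady whatever radical or charge character grows on C7 as its bond to C3 loosens. It thought that the change of C7 from tetrahedral to trigonal would help as well. Both effects were expected to pull the barrier down again, and the forecaster weighed them against the cost of the boat to reach its figure.

And the distances? The forecaster argued that the help at C7 should make the breaking side stretch out, so that the breaking bond would be the longer of the two. The forming bond joins two unsubstituted end carbons, and the forecaster expected it to stay somewhat shorter. Where on the path would the saddle point sit? The forecaster judged that it would be central.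

Now to the optimised structure, and you begin with geometry. On the breaking side you start from C3-C7 measuring 1.56 Å at the reactant end of the path, and the saddle point has C3-C7 measuring 2.30 Å at the transition state. Here is the verdict for that distance: the forecast of 2.35 Å for C3-C7 came out 0.05 Å too long, which counts as a hit. The other side of the ring comes next. There the calculation finds C9-C5 measuring 2.36 Å, on the way to C9-C5 measuring 1.55 Å at the product end of the path. The blind forecast of 2.25 Å for C9-C5 at the transition state came out 0.11 Å too short, which counts as a hit. The guess that the breaking bond would be the longer of the two did not hold, though: at the saddle point the forming bond is slightly longer.

How far have the two bonds come? One definition before you look: by bond order is meant the Wiberg bond order in the IAO basis, by charge the IAO charge, at B3LYP-D3(BJ)/def2-SVP. The saddle point carries a bond order of 0.35 for C3-C7 at the transition state and a bond order of 0.30 for C9-C5. Counted as progress, C3-C7 stands at 64% of its change in bond order, while C9-C5 stands at 31% of its change in bond order. Over the pair, the two forming and breaking bonds have made 47% of their change in bond order on average. On the place of the saddle point along the path, the blind forecast that the transition state would be central holds: the transition state is central.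

Does the motion at the top belong to both bonds? The structure has a single imaginary frequency of 416i cm-1, and in that mode C9-C5 makes up 50% of the stretching of the two forming and breaking bonds in the imaginary mode.

That leaves the energy, and you need the convention once: what follows is electronic energy at ωB97X-D/def2-TZVP on geometries from B3LYP-D3(BJ)/def2-SVP in the gas phase wherever nothing else is named, with each barrier counted from the reactant at its lowest located minimum. How high is the climb? The boat saddle point stands at a barrier of 45.7 kcal/mol in electronic energy above the reactant at its lowest located minimum at ωB97X-D/def2-TZVP//B3LYP-D3(BJ)/def2-SVP in the gas phase. As to that height, the blind forecast of 36.0 kcal/mol for the barrier in electronic energy above the reactant at its lowest located minimum at ωB97X-D/def2-TZVP//B3LYP-D3(BJ)/def2-SVP in the gas phase came out 9.7 kcal/mol too low.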